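On seeing the two structures, the forecaster thought of a ring closure in one go, with both ends of the three-atom unit of one molecule adding across the double bond of the other. The starting materials are `C=C[C:8]#[N+:7][O-:2]` and `[CH2:1]=[C:9](SC)C(=O)OC`, and the product is `C=C[C:8]1=[N:7][O:2][CH2:1][C@@:9]1(SC)C(=O)OC`. As drawn, C8 carries a vinyl group and is tied to N7, which bears the formal positive charge, while O2 bears the negative one. On the other molecule, C9 carries both the methylthio group and the ester group, and C1 is a plain methylene end. Two bonds form: C8-C9 is a new bond, and O2-C1 is a new bond as well. The product ring counts five atoms, and C9 ends up with four non-hydrogen neighbours.

The forecaster reasoned that the two groups on C9 would push and pull on the double bond so that C1 should be the richer carbon and C9 the poorer one. It reasoned that C8 would be the electron-seeking end of its molecule and that O2 would be the electron-giving end. The forecaster judged that this pairing should be something of a mismatch, and that the load of groups on C9 should cost something extra. Both effects were expected to push the barrier up somewhat, yet the forecaster thought that additions of this kind would be easy by nature. For the geometry, the forecaster argued that the carbon-carbon contact should be the further developed of the two, though it expected the groups on C9 to keep it long. The carbon-oxygen contact was expected to trail at a greater distance. The forecaster concluded that a saddle point with two long contacts in a ring closure that should release energy would come early on the path.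

Now to the calculation, and to names: partner A is `C=C[C:8]#[N+:7][O-:2]`, which bears O2, N7 and C8, and partner B is `[CH2:1]=[C:9](SC)C(=O)OC`, which bears C1 and C9. The reacting atoms form a ring of five atoms at the saddle point, with the ester carbonyl group s-trans to the reacting double bond beside it, and the optimised structure has a single imaginary frequency of 420i cm-1. The carbon-carbon contact comes out as a C8-C9 distance of 2.24 Å at the transition state, to be set beside a C8-C9 distance of 1.53 Å at the product end of the path. The blind forecast of 2.28 Å for C8-C9 at the transition state is 0.04 Å longer than the calculated value and counts as a hit. For the carbon-oxygen contact the computed geometry shows an O2-C1 distance of 2.12 Å, against an O2-C1 distance of 1.44 Å at the product end of the path. On this length, the blind forecast of 2.42 Å for O2-C1 at the transition state is 0.30 Å longer than the calculated value. The guess that the carbon-oxygen contact would be longer than the carbon-carbon contact does not hold.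

How far have the bonds come at that point? A convention is needed here: bond orders are Wiberg bond orders in the IAO basis and charges are IAO charges, at B3LYP-D3(BJ)/def2-SVP. By that count, C8-C9 has made 29% of its change in bond order at the transition state, and O2-C1 has made 33% of its change in bond order. In the calculation, at the transition state, O2-C1 and C8-C9 are about equally far along, and along the path O2-C1 and C8-C9 change together. The old bonds of the ring can be read the same way: the saddle point has a bond order of 2.06 for C8-N7 at the transition state, a bond order of 1.53 for C9-C1 and a bond order of 1.38 for N7-O2. On average the two forming bonds stand at 31% of their change in bond order. As to the place of the saddle point on the path, the blind forecast that the transition state would be early holds: this is an early transition state.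

Charge moves between the two molecules as follows: partner A has given up 0.04 e of charge at the transition state, and partner B has taken up 0.04 e of charge at the transition state.

That leaves the energies, and their convention comes with them: barriers are counted from the separated molecules; unless something else is named they are given in electronic energy, in the gas phase, at ωB97M-V/def2-TZVP//B3LYP-D3(BJ)/def2-SVP. The ring closure as a whole has a reaction energy of -46.3 kcal/mol in electronic energy between the separate, relaxed molecules of the two sides at ωB97M-V/def2-TZVP//B3LYP-D3(BJ)/def2-SVP in the gas phase. What it costs to bend each molecule into its saddle-point form is split up at the level of the geometry: the 20.9 kcal/mol of electronic energy to distort partner A, the 6.4 kcal/mol of electronic energy to distort partner B and the electronic interaction energy of -21.1 kcal/mol between them add up to the barrier of 6.2 kcal/mol in electronic energy above the separated molecules at B3LYP-D3(BJ)/def2-SVP in the gas phase. Between the two molecules, the electronic distortion energy of partner A at B3LYP-D3(BJ)/def2-SVP in the gas phase, 20.9 kcal/mol, is larger than that of partner B, 6.4 kcal/mol. With the energy method of the convention, the climb is a barrier in electronic energy above the separated molecules at ωB97M-V/def2-TZVP//B3LYP-D3(BJ)/def2-SVP in the gas phase that comes to 10.4 kcal/mol. The blind forecast of 14.0 kcal/mol for the barrier in electronic energy above the separated molecules at ωB97M-V/def2-TZVP//B3LYP-D3(BJ)/def2-SVP in the gas phase lies 3.6 kcal/mol over the calculated value.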